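The question: for the step drawn here, how high is the barrier and how long are the forming bonds at the transition state? The step as drawn is `C([C@H]1C(C(=O)OCC#C)=C(N)Oc2c1cc(-c1cc(cnc1)F)cc2)C(OC[C:8]#[CH:5])=O.[N+:7](=[N-:3])=[N:6]c1ccc(cc1)OC>>C#CCOC(C1=C(N)Oc2ccc(-c3cc(F)cnc3)cc2[C@H]1CC(=O)OC[c:8]1[n:3][n:7][n:6]([cH:5]1)-c1ccc(cc1)OC)=O`. The substrate carries two ester groups, each with a terminal alkyne on its methylene next to the ester oxygen. Only the alkyne labelled C8 and C5 reacts: C5 is its terminal carbon and bears the hydrogen, and C8 is bonded to that methylene. The other alkyne stands unchanged on both sides. In the anisyl azide, N6 is bonded to the ring that bears the methoxy group, N7 is the central nitrogen and N3 is the terminal one. In the product, C5-N6 and C8-N3 are new bonds, and C5, C8, N3, N7 and N6 make up the triazole ring. As drawn, the step is a cycloaddition of an azide to a terminal alkyne that gives the 1,4-triazole.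

The forecaster was given the structures, the bonds that change, the method and what was asked, and no number. The forecaster reasoned that neither partner was strongly activated. The alkyne should be only weakly polarised by the ester oxygen through one saturated carbon. The methoxy group should help only marginally with this poor acceptor. The forecaster concluded that the barrier would be close to that of a simple azide with a simple alkyne. The forecaster thought the main cost would be bending both partners away from linearity. No metal would be present to relieve that. Contacts between the partners should be partly lost at the transition state, and the forecaster reasoned that this would push the barrier up slightly. Both forming bonds should be long at the transition state. The forecaster reasoned that N6 carried a large orbital coefficient and met the terminal carbon C5, so C5-N6 should be the shorter. C8-N3 would form at the more substituted carbon and should be the longer of the two.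

The source of both energies and geometries is a neural network potential, OrbMol v2. The potential was fitted to ωB97M-V with def2-TZVPD. Energies and geometries both include a correction from a small network taught on like steps at the potential's target DFT level. Counting starts at the partners' complex, in gas-phase electronic energy. The step comes with a -73.2 kcal/mol reaction energy between the two end minima. For the height of the step, the computation yields a 22.3 kcal/mol barrier, and the blind guess of 22.0 kcal/mol for the barrier proved 0.3 kcal/mol too low. The barrier starts from one conformer and arrangement of the partners, and a lower one may exist.

Now the structure at the transition state. Charges and Wiberg bond orders were computed with GFN2-xTB. The two forming bonds appear as C5-N6 with a bond order of 0.25 at the saddle and C8-N3 with a bond order of 0.26. The alkyne carbons show C5-C8 with a bond order of 2.59. The azide nitrogens show N6-N7 with a bond order of 1.43 and N7-N3 with a bond order of 2.10. For the distances, the product has C5-N6 of length 1.35 Å at the path's product end and a C8-N3 distance of 1.36 Å at the end of the path. On C5-N6, the optimised saddle point shows C5-N6 at 2.13 Å in the transition state, and the forecast of 2.08 Å for C5-N6 came out 0.05 Å too short. Across the other new bond the calculation gives C8-N3 measuring 2.16 Å in the transition state, and the guess of 2.25 Å for C8-N3 turned out 0.09 Å too long.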